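`CC(C)/[CH:6]=[S+:7]/[O-:9].C[C:8](c1ccco1)=[CH2:2]>>CC(C)[C@H:6]1[S:7][O:9][CH2:2][C@@:8]1(C)c1ccco1`

`CC(C)/[CH:6]=[S+:7]/[O-:9].CC[C:8](C)=[CH2:2]>>CC[C@:8]1(C)[C@H:6](C(C)C)[S:7][O:9][CH2:2]1`

Read from left to right, both reactions drawn here are of one class: each is a 1,3-dipolar cycloaddition of a sulfine (a thiocarbonyl oxide) to an alkene.

In the 2-furyl member and the ethyl member the dipole is the same sulfine: C6 carries an isopropyl group and one hydrogen and is double-bonded to S7, which bears a formal positive charge, and S7 is singly bonded to O9, which bears a formal negative charge. The alkene is built alike up to one group: C2 is a terminal methylene carbon, double-bonded to C8, and C8 carries a methyl group. Two bonds form, C6-C8 and O9-C2, and these are the same two in both members. Neither member has a bond drawn as breaking; C6-S7 drops to a single bond, and C8-C2 drops to a single bond. The one group that is changed stands on C8, an atom that gains a bond: in the 2-furyl member it is a furan ring joined through the carbon next to its oxygen, and in the ethyl member it is a two-carbon chain. The product of each member is a neutral ring of five atoms, running C6, S7, O9, C2, C8. C6 keeps the isopropyl group, and C8 is a quaternary carbon holding the methyl group and the changed group.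

For either member a barrier is the height above the separated molecules; one set of geometries, from B3LYP-D3(BJ)/def2-SVP, serves both levels; gaps of 1.0 kcal/mol or less are left uncalled; the numbers compared are electronic energies in the gas phase. At B3LYP-D3(BJ)/def2-SVP the barrier is 8.7 kcal/mol for the 2-furyl member and 12.5 kcal/mol for the ethyl member; between the two lies a gap of 3.8 kcal/mol, the 2-furyl member being the lower. The barriers at B3LYP-D3(BJ)/def2-TZVP are 18.8 kcal/mol for the 2-furyl member and 21.6 kcal/mol for the ethyl member; the gap is 2.8 kcal/mol, and the lower barrier is the 2-furyl member's. Set against B3LYP-D3(BJ)/def2-SVP, B3LYP-D3(BJ)/def2-TZVP moves the 2-furyl member's barrier by +10.1 kcal/mol and the ethyl member's by +9.1 kcal/mol; the ethyl member's barrier less the 2-furyl member's makes a gap of +3.8 kcal/mol before the change and of +2.8 kcal/mol after, a move of 1.0 kcal/mol. Across 436 counted pairs of 356 reactions in this class, 9.1 kcal/mol is the median size of a barrier's move and 0.9 kcal/mol that of a gap's; eight of ten gaps move by 1.5 kcal/mol or less; among the 297 pairs with a called gap at B3LYP-D3(BJ)/def2-SVP the order is the same at B3LYP-D3(BJ)/def2-TZVP for 243, the other way round for none and too close to call for 54; this pair is among those counted. With a further pair of the class in view, the gap at B3LYP-D3(BJ)/def2-TZVP is estimated as the gap at B3LYP-D3(BJ)/def2-SVP, plus or minus 1.5 kcal/mol in eight cases of ten; a single barrier is another matter: its median move, 9.1 kcal/mol, is at least twice the gap's, 0.9 kcal/mol; the 1.5 kcal/mol comes from the spread of the gaps' moves and says nothing of the error of either level. This pair's gap moves by 1.0 kcal/mol, within the allowance of 1.5 kcal/mol; the 2-furyl member has the lower barrier at B3LYP-D3(BJ)/def2-SVP and at B3LYP-D3(BJ)/def2-TZVP alike: the order holds.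

How often such an estimate holds was counted on some computed cases of the class; for further cases it may hold less often.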